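Which bond forms in this step, and which one breaks? Here is the step, with the start on the left of the arrows and the end on the right: `[Pd+:1](<-[P:5](C(C)(C)C)(C(C)(C)C)C(C)(C)C)([c:3]1c2c(c(ccc2NS(=O)(=O)c2ccc(cc2)C)OCC)[nH]n1)<-[OH:6][B-:2]1(OCCO1)[c:4]1ccc(F)cc1>>[Pd:1]([c:3]1n[nH]c2c1c(NS(=O)(=O)c1ccc(C)cc1)ccc2OCC)(<-[OH:6][B:2]1OCCO1)(<-[P:5](C(C)(C)C)(C(C)(C)C)C(C)(C)C)[c:4]1ccc(F)cc1` The bond Pd1-C4 is completed, and C4-B2 is lost. The step is a transmetalation from boron to palladium. Read the start from the metal outward. Palladium carries a formal positive charge, and boron a formal negative one. Pd1 holds the indazole ring through C3, and the hydroxyl oxygen O6 donates to Pd1 while also bonded to B2. Pd1 carries tri-tert-butylphosphine through P5. B2 holds O6, the glycol ring through its own oxygens, and the fluorophenyl group through C4. C4 already touches Pd1 at the start, though the drawing shows no bond between the two. In the end drawing both formal charges are gone, and the fluorophenyl group sits on Pd1. Both energies and geometries were taken from OrbMol v2, which is a neural network potential.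

The forecaster had only the drawing to reason from. The forecaster saw a tetrahedral boronate whose hydroxyl oxygen O6 donated to a cationic palladium, with C4 already leaning onto Pd1 opposite the phosphine, and judged that much of the reorganisation was already paid. The ring through Pd1, O6, B2 and C4 seemed to be in place, so C4 was expected to slide from a loose contact toward a true sigma bond while the aryl ring tilted and C4-B2 stretched moderately. The electron-rich boronate carbon looked like a strong nucleophile toward an electrophilic palladium, which suggested a fairly early to central saddle and a modest barrier. The forecaster stopped short of calling it negligible, since the strained ring and the bulky phosphine opposite C4 resisted tightening, and the fluorine slightly weakened the carbon's nucleophilicity. As B2 left, it was expected to flatten toward a trigonal glycol ester, with O6 staying as a weak neutral donor opposite C3. The collapse of charge separation favoured the product, while the strong aryl opposite the phosphine offset part of that gain, and the forecaster committed to a clearly downhill step of moderate size.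

Now take the calculation, beginning with its footing. The potential was trained to match ωB97M-V/def2-TZVPD. Start with the shape around the metal. At the saddle point the four atoms on Pd1 pair off, C4 across from P5 and O6 across from C3. At the transition state the angle P5-Pd1-C4 is 180°, at the end 176°. Next come the bonds in play. At the start Pd1-C4 is 2.35 Å, at the saddle point 2.15 Å, at the end 2.04 Å. The forecast of 2.20 Å for the forming bond at the transition state turned out 0.05 Å too long. C4-B2 goes from 1.64 Å at the start to 1.99 Å in the transition state. The forecast of 1.85 Å for the breaking bond at the transition state came out 0.14 Å too short. Then look at the atoms that stay in place. At the start Pd1-C3 is 1.96 Å, at the saddle point 1.96 Å, at the end 1.97 Å. At the start Pd1-O6 is 2.14 Å, at the saddle point 2.19 Å. The angle C4-Pd1-O6 runs from 68° at the start to 78° in the transition structure and to 84° at the end. The sum of the three oxygen-boron-oxygen angles at B2 is 325° at the start, 342° at the saddle and 360° at the end.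

Last, turn to the energies. Gas-phase electronic energy is meant, measured from the first minimum. The step climbs an 8.7 kcal/mol barrier. The barrier rests on a single starting conformer. For the barrier the forecast came to 10.0 kcal/mol, 1.3 kcal/mol too high. The second minimum sits 3.9 kcal/mol below the first. The profile also holds a return barrier of 12.6 kcal/mol. On end minus start the forecaster said -13.0 kcal/mol, which is 9.1 kcal/mol too low. This is a single step of the cycle, from a complex taken as already formed.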